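Take the drawing and start from the groups at the reacting atoms: `CN(C)[C@@H]1[C@@H](C=O)[C@H:8]2[CH:4]=[N:1][C@:5]1(C)[N:6]=[N:9]2>>CN(C)[C@@H]1[C@@H](C=O)[CH:8]=[CH:4][N:1]=[C:5]1C.[N:9]#[N:6]`. The step drawn here, read from left to right, is a retro-Diels-Alder loss of dinitrogen from the bridged adduct of an azine and an alkene or allene. Which groups do you find there? C5 carries a methyl group and C8 a hydrogen. The ring carbon next to C5 bears a dimethylamino group, the ring carbon next to C8 bears a formyl group, and these two carbons are bonded to each other. What is the molecule on the left? It is bicyclic: a six-membered ring spanned by a bridge of two nitrogen atoms. N6 and N9 make up that bridge, joined by a double bond, with N6 on C5 and N9 on C8. The ring also holds a carbon-nitrogen double bond, C4-N1, with C4 attached to C8 and N1 attached to C5. And what do you find on the right? Two molecules: one with a single six-membered ring and no bridge, and dinitrogen. What is gone on the product side? Two bonds break, C5-N6 and N9-C8. And the bonds that stay between the same atoms? N6-N9 rises to a triple bond, C5-N1 rises to a double bond, C8-C4 rises to a double bond, and C4-N1 drops to a single bond. Everything here is at B3LYP-D3(BJ)/def2-SVP in the gas phase, the geometries and harmonic frequencies too; the two reaction energies told here are taken between the separate, relaxed molecules of the two sides, as the product side's energy less the reactant side's; throughout this class one molecule becomes two; each species counts as an ideal gas at 1 atm, 298.15 K. In electronic energy the reaction energy is -31.8 kcal/mol, in free energy -47.3 kcal/mol: this step's correction comes to -15.5 kcal/mol. One molecule ends as two, so vibration has turned into free motion: the entropy term alone comes to -13.3 kcal/mol; beside the entropy term stands -2.2 kcal/mol of zero-point energy and thermal enthalpy. Class aside, over 8,144 computed steps in which one molecule becomes two, none larger than 24 non-hydrogen atoms, the median of the corrections is -15.1 kcal/mol and four in five fall between -17.1 kcal/mol and -13.3 kcal/mol; so a step of no known class is estimated by its electronic reaction energy less 15.1 kcal/mol, with 2.0 kcal/mol as the margin. That margin comes from the steps counted, most of which lose a small molecule, and does not hold for every class: many steps that split a molecule take off about 18 kcal/mol. -15.3 kcal/mol is the median correction of 538 counted steps of this one class; four in five of them lie from -15.8 kcal/mol to -14.9 kcal/mol; the step told here stands inside that range. With the class known, take 15.3 kcal/mol off a further step's electronic reaction energy to get the one in free energy, with a margin of 0.5 kcal/mol (how far that range reaches from its median); both margins are on the correction between the two kinds of energy, neither on the level's own error. Here the rule by the count of molecules yields -46.9 kcal/mol and the calculation -47.3 kcal/mol: a gap of 0.4 kcal/mol, inside that rule's margin of 2.0 kcal/mol. Worked with the class's median, -31.8 kcal/mol less 15.3 kcal/mol comes to -47.1 kcal/mol, 0.2 kcal/mol from the computed -47.3 kcal/mol, inside the class's margin of 0.5 kcal/mol; the nearer estimate is the class's.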